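I start with what is drawn. The 3-nitrophenyl member reacts as `C[N+:3](=[CH2:2])[CH-:5]/[CH:9]=[C:10](/c1cccc([N+](=O)[O-])c1)[CH3:4]>>C[N:3]([CH3:2])/[CH:5]=[CH:9]\[C:10](c1cccc([N+](=O)[O-])c1)=[CH2:4]`. The trifluoromethyl member reacts as `C[N+:3](=[CH2:2])[CH-:5]/[CH:9]=[C:10](/C(F)(F)F)[CH3:4]>>C[N:3]([CH3:2])/[CH:5]=[CH:9]\[C:10](C(F)(F)F)=[CH2:4]`. C10 is bonded to C9, to the methyl carbon C4, and to the group I am varying: 3-nitrophenyl in one member, trifluoromethyl in the other. C4 holds H4. C2 is a methylene end on the positively charged N3, and C5 carries a formal negative charge. The chain between the two carbons that matter runs C4, C10, C9, C5, N3, C2.

H4 has to travel from C4 to C2. H4-C4 breaks and H4-C2 forms. Along the chain, C4-C10 rises to a double bond, C10-C9 drops to a single bond, C9-C5 rises to a double bond and N3-C2 drops to a single bond.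

Where does the varied group sit? It sits on C10, next to C4, the atom that loses H4. I have three questions. What does the swap do to the barrier? How do H4-C4 and H4-C2 stand at each transition state? Where does each step end?

I take the barrier now. Here the level is ωB97M-V/def2-TZVP//B3LYP-D3(BJ)/def2-SVP in the gas phase, energies are told in electronic energy and a barrier is measured from the minimum at the reactant end of the path, save where something else is named. Going from the 3-nitrophenyl member to the trifluoromethyl member raises the barrier in electronic energy above the minimum at the reactant end of the path at ωB97M-V/def2-TZVP//B3LYP-D3(BJ)/def2-SVP in the gas phase by 1.9 kcal/mol, from 5.1 kcal/mol to 7.0 kcal/mol.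

Next I look at the transition states. Bond orders are Wiberg bond orders in the IAO basis, at B3LYP-D3(BJ)/def2-SVP. The bond beside the varied group is H4-C4, and I pair it with H4-C2. How do the two stand in the 3-nitrophenyl member? H4-C4 and H4-C2 are about equally far along at the transition state of the 3-nitrophenyl member. I ask the same of the trifluoromethyl member. At the transition state of the trifluoromethyl member, H4-C4 and H4-C2 are about equally far along.

Where on the path does the saddle point sit? The transition state is early in both members. How do the two members compare in bond progress and evenness? The two members are about the same in the mean share of their change in bond order that the two forming and breaking bonds have made, the share of its change in bond order that H4-C2 has made, the share of its change in bond order that H4-C4 has made and the synchronicity, all at the transition state.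

Now the end of the step. The reaction energy in electronic energy between the minima at the two ends of the path at ωB97M-V/def2-TZVP//B3LYP-D3(BJ)/def2-SVP in the gas phase for the trifluoromethyl member, -23.4 kcal/mol, is higher than that for the 3-nitrophenyl member, -25.3 kcal/mol.

One last pair of barriers remains. The 3-nitrophenyl member has a 3.3 kcal/mol barrier in electronic energy above the minimum at the reactant end of the path at B3LYP-D3(BJ)/def2-SVP in the gas phase for the 3-nitrophenyl member. The trifluoromethyl member has a 4.2 kcal/mol barrier in electronic energy above the minimum at the reactant end of the path at B3LYP-D3(BJ)/def2-SVP in the gas phase for the trifluoromethyl member.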